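Groups off the drawing, `C[Si](C)(C)O[C:4]1=[C:9](C)[CH2:5][S@:1](=O)[O:3][CH2:7]1>>C[Si](C)(C)O[C:4]([C:9](C)=[CH2:5])=[CH2:7].O=[S:1]=[O:3]`: C4 carries a trimethylsilyloxy group, C9 carries a methyl group, and the methylene carbons C7 and C5 stand next to them, bonded to O3 and S1. As drawn, from left to right, this step is a retro-hetero-Diels-Alder loss of sulfur dioxide from a sultine to a diene. The reactant `C[C:9]1=[C:4](O[Si](C)(C)C)[CH2:7][O:3][S@@:1](=O)[CH2:5]1` is a six-membered ring of one sulfur, one oxygen and four carbons. Its atoms run S1, O3, C7, C4, C9, C5 and back to S1, with the one carbon-carbon double bond of the ring between C4 and C9. S1 also carries a second oxygen, doubly bonded and outside the ring, and it is a stereocentre as drawn. Two molecules stand on the product side. One is the open-chain diene `[CH2:5]=[C:9](C)[C:4](=[CH2:7])O[Si](C)(C)C`, with methylene ends at C5 and C7, the methyl group on C9 and the trimethylsilyloxy group on C4. The other is sulfur dioxide, `O=[S:1]=[O:3]`, in which S1 bears O3 and the second oxygen. C5-S1 breaks, and C7-O3 breaks. C5-C9 rises to a double bond, and C4-C7 rises to a double bond. C4-C9 drops to a single bond. O3-S1 rises to a double bond. One set of geometries, optimised at B3LYP-D3(BJ)/def2-SVP, serves both levels; by reaction energy is meant the difference between the separate, relaxed molecules of the two sides; all energies are electronic energies in the gas phase. This step's reaction energy is 12.1 kcal/mol at M06-2X/def2-TZVP and 10.0 kcal/mol at ωB97M-V/def2-TZVP: the reaction energy shifts by -2.1 kcal/mol. Within the class, over 326 counted steps, the same change of level shifts the reaction energy by -2.0 kcal/mol in the median, by -2.5 kcal/mol to -1.1 kcal/mol in eight of ten; this step is among those counted and lies inside that span. Given a further step of the class, the class's rule gives its reaction energy at ωB97M-V/def2-TZVP as the one at M06-2X/def2-TZVP less 2.0 kcal/mol, give or take 0.9 kcal/mol, that span's farthest reach from its median; what the margin covers is the shift's spread among the counted steps, not the error of either level. For this step the rule yields 12.1 kcal/mol less 2.0 kcal/mol, that is 10.1 kcal/mol, against 10.0 kcal/mol at ωB97M-V/def2-TZVP; the difference, 0.1 kcal/mol, is inside the margin.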